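`COC[C@H]1[C@H](C(=O)OC)[C@H:6]2[CH:9]=[CH:7][C@@H:3]1[C:2](=O)[O:5]2`

Take the drawing first, and put your finger on C3 and C6. C3 sits next to the ring carbon that carries the methoxymethyl group, and C6 sits next to the ring carbon that carries the ester group. Those two substituted carbons are bonded to each other. C3 and C6 are also joined through C7 and C9, which share a double bond, and through the bridge of C2 and O5, where C2 bears a carbonyl oxygen. Here is the step as drawn: `COC[C@H]1[C@H](C(=O)OC)[C@H:6]2[CH:9]=[CH:7][C@@H:3]1[C:2](=O)[O:5]2>>O=[C:2]=[O:5].COC[C@H]1[C@H](C(=O)OC)[CH:6]=[CH:9][CH:7]=[CH:3]1`. As drawn, from left to right, this step is a retro-Diels-Alder loss of carbon dioxide from the bicyclic adduct of a 2-pyrone and an alkene.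

What must change? Two bonds break, C3-C2 and C6-O5. C7-C9 drops to a single bond, while C3-C7 and C9-C6 each rise to a double bond, and O5-C2 gains double-bond character in the carbon dioxide that leaves.

What would one expect from the structures alone? The forecaster reasoned that the polar bond C6-O5 would place partial negative charge on O5 as it stretched. It thought that C2 would grow more like the electrophilic carbon of carbon dioxide. The forecaster pictured the reverse cycloaddition, with the diene terminus attacking that carbon and forming the carbon-carbon bond ahead of the carbon-oxygen bond. Reversed, that picture should put the change in C6-O5 ahead of the change in C3-C2. It reasoned that two bonds would be disrupted before the conjugation and the free molecule paid off, and that the step would need thermal activation. The forecaster expected one stage on the path, with a central transition state where the bonds would be partly broken and the diene partly formed.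

Now follow the path from the reactant end. The level is B3LYP-D3(BJ)/def2-SVP in the gas phase and the energies are given in electronic energy, unless something else is named; a barrier is counted from the minimum at the reactant end of the path. The bond orders are of Wiberg's kind, in the IAO basis and the charges are IAO charges. Keep your eye on C3-C2 and C6-O5: 4% into the stretch of the path in which the bonds change, the electronic energy at B3LYP-D3(BJ)/def2-SVP in the gas phase stands at 8.9 kcal/mol above the minimum at the reactant end of the path; C3-C2 is 1.53 Å long (bond order 0.92), C6-O5 is 1.65 Å long (0.79).

Where does the transition state lie? The transition state lies at 51% of the stretch of the path in which the bonds change. The blind forecast that the transition state would be central holds: judged by how far the bond changes have come, the transition state is central.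

How high does that point stand? The calculation gives a barrier in electronic energy above the minimum at the reactant end of the path at B3LYP-D3(BJ)/def2-SVP in the gas phase that comes to 30.4 kcal/mol. Beside it stands a barrier in electronic energy above the minimum at the reactant end of the path at ωB97M-V/def2-TZVP//B3LYP-D3(BJ)/def2-SVP in the gas phase that comes to 37.3 kcal/mol. On the height, the blind forecast of 31.0 kcal/mol for the barrier in electronic energy above the minimum at the reactant end of the path at B3LYP-D3(BJ)/def2-SVP in the gas phase lies 0.6 kcal/mol over the calculated value and counts as a hit.

Do the bonds change together or one after the other? C6-O5 reaches half of its change at 37% of the stretch of the path in which the bonds change, and C3-C2 reaches half of its change at 61% of that stretch. The sequence: the blind forecast that C6-O5 would change before C3-C2 along the path holds: along the path C6-O5 changes before C3-C2. The forecast that the path would run in one stage holds: along the path the bonds change in one stage.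

Now return to C3-C2 and C6-O5: 51% into the stretch of the path in which the bonds change, the electronic energy at B3LYP-D3(BJ)/def2-SVP in the gas phase stands at 30.4 kcal/mol above the minimum at the reactant end of the path; C3-C2 is 1.76 Å long (bond order 0.62), C6-O5 is 2.21 Å long (0.25). The point at 51% of that stretch is not the path's end: its energy stands 38.4 kcal/mol above the minimum at the product end of the path. The calculation closes on a reaction energy of -8.0 kcal/mol in electronic energy between the minima at the two ends of the path at B3LYP-D3(BJ)/def2-SVP in the gas phase.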